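`C[C:5]1(C)[O:1][CH:9]=[C:3]1Oc1ccccc1>>C[C:5](C)=[C:3](Oc1ccccc1)[CH:9]=[O:1]`

`CCC(=O)[C:3]1=[CH:9][O:1][C:5]1(C)C>>CCC(=O)[C:3]([CH:9]=[O:1])=[C:5](C)C`

The two reactions drawn here belong to one class: read from left to right, each is a four-electron ring opening of a 2H-oxete.

Same core in both reactions: each reactant is a four-membered ring holding one oxygen and one carbon-carbon double bond, with two methyl groups on the ring's saturated carbon. Going round the ring: O1, then C9, which bears a hydrogen, then C3, then C5, which carries the two methyls and closes back onto O1. C9 and C3 share the double bond. The change on the drawings is identical in both members. O1-C5 breaks, and no new connection between atoms appears. O1-C9 rises to a double bond, C3-C5 rises to a double bond, and C9-C3 drops to a single bond.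

The one thing changed is the group on C3. In the phenoxy member it is a benzene ring held to C3 through an oxygen; in the propanoyl member it is a ketone carbonyl bound directly to C3, with an ethyl group beyond it. Either way the group sits right on a reacting atom: C3 belongs to both C9-C3 and C3-C5, and it is next to C5, the carbon that parts from O1. Each product is an open chain: C9 is now an aldehyde carbon with O1 as its oxygen, and C3 is double-bonded to C5, which keeps its two methyls. Beside the aldehyde on C3 stands the phenoxy group in the phenoxy member's product and the ketone carbonyl in the propanoyl member's.

Every barrier below is an electronic energy at B3LYP-D3(BJ)/def2-SVP; the energies in both media rest on the geometries optimised in the gas phase; the zero of both barriers is the reactant at its lowest located minimum; a gap is called only where it is larger than 1.0 kcal/mol.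

In the gas phase the barrier is 24.8 kcal/mol for the phenoxy member and 19.7 kcal/mol for the propanoyl member; the propanoyl member's is the lower by 5.1 kcal/mol.

The phenoxy member comes to a barrier of 23.1 kcal/mol in a conductor-like polarizable continuum model of acetonitrile, the propanoyl member to one of 17.9 kcal/mol; the propanoyl member's is the lower by 5.2 kcal/mol.

Between the gas phase and the conductor-like model of acetonitrile the two barriers move by -1.7 kcal/mol (the phenoxy member) and -1.8 kcal/mol (the propanoyl member); the propanoyl member's barrier less the phenoxy member's makes a gap of -5.1 kcal/mol before the change and of -5.2 kcal/mol after, a move of 0.1 kcal/mol.

Among 368 counted pairs that 264 reactions of the class form, barriers move by 1.8 kcal/mol in the median, gaps by 0.4 kcal/mol, each taken without its sign; in eight of ten pairs the gap moves by 0.9 kcal/mol at most; of the 296 pairs whose gap is called in the gas phase, the order is kept in the conductor-like model of acetonitrile by 287, turned round by none and too close to call for 9; this pair is one of those counted.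

As for a further pair of this class, what the gap is in the gas phase serves as the estimate in the conductor-like model of acetonitrile, and 0.9 kcal/mol is what eight of ten keep within; against a gap's 0.4 kcal/mol, a barrier's own median move is 1.8 kcal/mol: twice as much or more; how true the continuum model is lies outside these numbers.

The gap of this pair moves by 0.1 kcal/mol, which lies within the 0.9 kcal/mol of eight in ten; the pair's order holds: the propanoyl member has the lower barrier in the gas phase and in the conductor-like model of acetonitrile.

How often such an estimate holds was counted on some computed cases of the class; for further cases it may hold less often.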